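`CC(=O)OC[C:5](COC(C)=O)=[C:7]=O.C[C:4]#[CH:1]>>CC(=O)OC[C:5]1(COC(C)=O)[C:7](=O)[C:4](C)=[CH:1]1`

`O=[C:7]=[C:5](Br)Br.C[C:4]#[CH:1]>>C[C:4]1=[CH:1][C:5](Br)(Br)[C:7]1=O`

Read from left to right, both reactions drawn here are of one class: each is a [2+2] cycloaddition of a ketene with an alkyne to a cyclobutenone.

The single change between the two structures lies on C5 of the ketene: the acetoxymethyl member carries two acetoxymethyl groups there, and the bromo member carries two bromine atoms. Each acetoxymethyl group is joined to C5 through its methylene carbon, whose oxygen bears an acetyl group. Each bromine atom is bonded directly to C5. C5 is one of the reacting atoms, and the varied group stands on this atom, which gains a bond. In each ketene, C5 is double-bonded to C7, and C7 is double-bonded to the ketene oxygen. The partner in both members is propyne, whose triple bond joins C4, which bears the methyl group, to C1, which bears the terminal hydrogen. Both reactions change the same bonds. C5-C1 forms and C7-C4 forms; no bond breaks. C5-C7 drops to a single bond, and C4-C1 drops to a double bond. Each product is a cyclobutenone, with a four-membered carbon ring. In that ring, C7 is the carbonyl carbon, C4 bears the methyl group and is double-bonded to C1, and C5 keeps its two substituents: two acetoxymethyl groups in one product, two bromine atoms in the other.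

Every barrier below is computed at B3LYP-D3(BJ)/def2-SVP in the gas phase; for either member a barrier is the height above the separated molecules; both kinds of energy are computed on one set of geometries, optimised at B3LYP-D3(BJ)/def2-SVP, with the harmonic frequencies from there; gaps of 1.0 kcal/mol or less are left uncalled; 298.15 K and 1 atm, ideal gas, are the conditions of the free energies; at the saddle point the two molecules move as one: of two molecules' translation and rotation only one molecule's is left, and the free energy counts that loss where the electronic energy does not. In electronic energy one finds a barrier of 21.1 kcal/mol for the acetoxymethyl member and of 16.8 kcal/mol for the bromo member; the bromo member's is the lower by 4.3 kcal/mol. For the acetoxymethyl member the barrier in free energy is 34.2 kcal/mol, for the bromo member it is 28.5 kcal/mol; the gap is 5.7 kcal/mol, and the lower barrier is the bromo member's. Between electronic energy and free energy the two barriers move by +13.1 kcal/mol (the acetoxymethyl member) and +11.7 kcal/mol (the bromo member); taken as the bromo member's barrier less the acetoxymethyl member's, the gap is -4.3 kcal/mol in electronic energy and -5.7 kcal/mol in free energy, a move of 1.4 kcal/mol. Across 66 counted pairs of 59 reactions in this class, the sizes of the moves have these medians: 11.6 kcal/mol for a barrier, 1.0 kcal/mol for a gap; for eight of ten gaps the move is 1.9 kcal/mol or less; the order that is called in electronic energy, in 57 pairs, stands in free energy in 51, is turned round in none and is too close to call in 6; the count takes in this pair too. If a further pair of this class is in question, the gap in electronic energy carries over to free energy as it is, within 1.9 kcal/mol in eight cases of ten; against a gap's 1.0 kcal/mol, a barrier's own median move is 11.6 kcal/mol: twice as much or more; what is counted is what the change of the kind of energy does to a pair's gap, not the error of the harmonic treatment. The gap of this pair moves by 1.4 kcal/mol, which lies within the 1.9 kcal/mol that covers eight cases of ten; and the order stands: the lower barrier is the bromo member's in electronic energy and in free energy.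

How often such an estimate holds was counted on some computed cases of the class; for further cases it may hold less often.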